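On seeing `CN(C)C[C:3](N)=[O:4].[H][H]>>CN(C)C[CH:3](N)[OH:4]` the forecaster pictured an addition of dihydrogen across the carbonyl double bond with no helper at hand. The drawing fixes the bookkeeping: Ha ends on C3, Hb ends on O4, the Hb-Ha bond breaks and C3-O4 drops to a single bond, while the reacting atoms form a ring of four atoms at the transition state. The forecaster reasoned that the dihydrogen would have to be stretched while the carbon-oxygen double bond lost its pi bond, and it expected both costs to weigh on the barrier. It argued that the amide nitrogen would feed electrons into the carbonyl and make C3 a poorer target. That donation should put the barrier above that of a simple aldehyde or ketone. The tertiary amine was expected to stand aside as a spectator, so no relief should come from it. For the geometry the forecaster expected Hb-Ha to be stretched well beyond its starting length. It reasoned that the oxygen end of the polarised bond would engage its hydrogen first, which would leave O4-Hb already short. The forecaster concluded that the transition state would be late, since the product should lose the amide's nitrogen donation.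

Three things have to be known: how far the atoms have moved, how high the barrier stands and how far the bonds have come. But who is who? Partner A is `[H][H]`, which bears Ha and Hb, and partner B is `CN(C)C[C:3](N)=[O:4]`, which bears C3 and O4.

What length do the two hydrogens start from? The calculation begins with an Hb-Ha distance of 0.76 Å at the reactant end of the path. And at the saddle point? The optimised structure has an Hb-Ha distance of 1.29 Å at the transition state. The forecast of 1.10 Å for Hb-Ha is 0.19 Å shorter than the calculated value.

How close has Hb come to O4? The reference is an O4-Hb distance of 0.97 Å at the product end of the path, and the computed geometry shows an O4-Hb distance of 1.09 Å at the transition state. The forecast of 1.20 Å for O4-Hb is 0.11 Å longer than the calculated value.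

What of Ha, bound for C3? Here the two ends of the question are a C3-Ha distance of 1.11 Å at the product end of the path and a C3-Ha distance of 2.02 Å at the transition state.

Is this structure a genuine saddle point? It carries a single imaginary frequency of 1752i cm-1. Which motions make up that mode? Of the stretching of the three forming and breaking bonds in the imaginary mode, Hb-Ha makes up 66%, and of the stretching of the three forming and breaking bonds in the imaginary mode, O4-Hb makes up 28%.

Now the height. Energies are given in electronic energy at M06-2X/def2-TZVP//B3LYP-D3(BJ)/def2-SVP in the gas phase, unless something else is named, and a barrier is counted from the complex of the two partners. What does it cost to bring each partner to its shape at the transition state? The electronic distortion energy of partner A at B3LYP-D3(BJ)/def2-SVP in the gas phase, 46.2 kcal/mol, is larger than that of partner B, 15.8 kcal/mol. Next comes an electronic interaction energy of 4.0 kcal/mol between the two distorted partners at the transition state at B3LYP-D3(BJ)/def2-SVP in the gas phase. Does the figure depend on the method? On the geometries optimised at B3LYP-D3(BJ)/def2-SVP, the saddle point's and those of the minima on both sides, the barrier in electronic energy above the complex of the two partners in the gas phase comes to 68.5 kcal/mol at B3LYP-D3(BJ)/def2-SVP, 69.3 kcal/mol at ωB97M-V/def2-TZVP and 71.7 kcal/mol at M06-2X/def2-TZVP. The blind forecast of 78.0 kcal/mol for the barrier in electronic energy above the complex of the two partners at M06-2X/def2-TZVP//B3LYP-D3(BJ)/def2-SVP in the gas phase lies 6.3 kcal/mol over the calculated value.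

The remaining questions need a definition of their terms: charges are IAO charges and bond orders are Wiberg bond orders in the IAO basis, at B3LYP-D3(BJ)/def2-SVP. Which way does charge travel between the partners? Partner A has taken up 0.18 e of charge at the transition state, and partner B has given up 0.18 e of charge at the transition state. On the first hydrogen the calculation finds Ha with a charge of -0.04 e at the reactant end of the path and Ha with a charge of -0.47 e at the transition state. Its neighbour appears as Hb with a charge of 0.02 e at the reactant end of the path and Hb with a charge of 0.29 e at the transition state. Which pair of frontier orbitals stands closer? The gap from the HOMO of partner A to the LUMO of partner B at B3LYP-D3(BJ)/def2-SVP, 12.4 eV, is larger than the gap from the HOMO of partner B to the LUMO of partner A at B3LYP-D3(BJ)/def2-SVP, 8.1 eV.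

How far have the bonds come? The computed structure has an Hb-Ha bond order of 0.28 at the transition state, an O4-Hb bond order of 0.52 and a C3-Ha bond order of 0.21. The carbonyl bond needs its own entry, with a C3-O4 bond order of 1.20. Set against each bond's whole journey, Hb-Ha stands at 71% of its change in bond order; O4-Hb stands at 59% of its change in bond order; C3-Ha stands at 23% of its change in bond order. And over all three? The three forming and breaking bonds have made 51% of their change in bond order on average. The blind forecast that the transition state would be late does not hold: the transition state is central.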